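What does the step `CCOC(=O)[C:2]1=[C:7](C#N)[C@@H:6]2O[C@H:1]1[CH:8]=[CH:5]2>>CCOC(=O)[c:2]1[c:7](C#N)[cH:6]o[cH:1]1.[CH:5]#[CH:8]` do to its bonds, and what does the calculation give for its two sides?

C6-C5 and C1-C8 have to break, C6-C7 and C2-C1 each rise to a double bond, and C8-C5 rises to a triple bond. As drawn, from left to right, this step is a retro-Diels-Alder loss of an alkyne from a 7-oxanorbornadiene to a furan.

The reactant holds a six-membered carbon ring spanned by an oxygen bridge. Its ring runs C1, C2, C7, C6, C5, C8, with the oxygen joined to C1 and C6, and it carries two double bonds, C7-C2 and C8-C5. C1 and C6 each bear one hydrogen and the bridging oxygen. C5 and C8 each bear one hydrogen. C2 carries the ethyl ester group and C7 the cyano group. On the product side stand two molecules. One is the furan `CCOC(=O)[c:2]1[cH:1]o[cH:6][c:7]1C#N`, its ring made up of C1, C2, C7, C6 and the oxygen, and in it C7-C2 drops to a single bond. The other is acetylene `[CH:5]#[CH:8]`, made of C5 and C8 with their hydrogens.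

Each reaction energy is taken between the separate, relaxed molecules of the two sides; the two levels differ in how the energy is computed, not in the structures: the geometries are those of B3LYP-D3(BJ)/def2-SVP; the comparison is of electronic energies in the gas phase. For this step the calculation gives a reaction energy of 10.5 kcal/mol at B3LYP/def2-SVP and of 16.1 kcal/mol at B3LYP-D3(BJ)/def2-SVP; that is a shift of +5.6 kcal/mol. For this class (242 counted steps), the median shift is +7.0 kcal/mol and eight of ten fall between +5.5 kcal/mol and +10.2 kcal/mol; this step, one of those counted, lies inside that span. Given a further step of the class, add 7.0 kcal/mol to the value at B3LYP/def2-SVP, and the result estimates that step's reaction energy at B3LYP-D3(BJ)/def2-SVP, usually to within 3.2 kcal/mol, as far as that span reaches from the median; the margin tells how well the one level can stand in for the other in this class, not how accurate either is. Applied to this step, the rule turns 10.5 kcal/mol into 17.5 kcal/mol (plus 7.0 kcal/mol); the calculation at B3LYP-D3(BJ)/def2-SVP has 16.1 kcal/mol; the two values lie 1.4 kcal/mol apart, inside the margin.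

How often such an estimate holds was counted on some computed cases of the class; for further cases it may hold less often.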